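`[CH:2]#[N+:7][NH-:6].Brc1ccc([C:1]#[CH:3])cc1>>Brc1ccc(-[c:1]2[cH:2][n:7][nH:6][cH:3]2)cc1`

`[CH:2]#[N+:7][NH-:6].Fc1cc(F)cc([C:1]#[CH:3])c1>>Fc1cc(F)cc(-[c:1]2[cH:2][n:7][nH:6][cH:3]2)c1`

The pair shown is made of two reactions of a single class: each time, from left to right as drawn, a 1,3-dipolar cycloaddition of a nitrile imine to an alkyne.

One swap separates the two drawings: the aryl group on C1 is 4-bromophenyl in the 4-bromophenyl member and 3,5-difluorophenyl in the 3,5-difluorophenyl member. Left-hand side, both members: two separate molecules. One is the same nitrile imine in each, with C2 triple-bonded to N7, N7 bonded to N6, a formal plus charge on N7 and a formal minus charge on N6. The other is a terminal alkyne, C1 triple-bonded to C3, with the aryl group on C1 and a hydrogen on C3. Right-hand side: one uncharged molecule, with a five-membered ring running C1, C2, N7, N6, C3 and back to C1. New on the right: C2-C1 and N6-C3, the two bonds that form. Nothing between labelled atoms is gone outright, but C2-N7 and C1-C3, drawn triple on the left, stand as ring bonds on the right. Note to self on placement: the aryl group sits directly on C1 on both sides, and C1 is itself an atom whose bonds change. The halogens are further off, out on the aryl ring: bromine on the carbon opposite the one bonded to C1, each fluorine two ring bonds from that carbon.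

Only the kind of energy changes; level and medium stay B3LYP-D3(BJ)/def2-SVP and the gas phase; for both members the reaction energy is taken between the separate, relaxed molecules of the two sides, right-hand side less left-hand side; neither kind of energy has structures of its own: structures and harmonic frequencies are those of B3LYP-D3(BJ)/def2-SVP; lower means more negative or less positive, and a lower member is named only where the two differ by more than 1.0 kcal/mol; free energy is meant at 298.15 K, with each molecule as an ideal gas at 1 atm; where two molecules become one, the free motion of two is traded for vibration in one, and the entropy so lost puts the reaction energy in free energy above the electronic one.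

The 4-bromophenyl member's reaction energy in electronic energy amounts to -109.3 kcal/mol, the 3,5-difluorophenyl member's to -110.3 kcal/mol; neither is named as the lower, since 1.0 kcal/mol is too close to call.

In free energy the reaction energy of the 4-bromophenyl member is -90.3 kcal/mol and that of the 3,5-difluorophenyl member -91.4 kcal/mol, so that the 3,5-difluorophenyl member lies 1.1 kcal/mol lower.

Subtracting the 4-bromophenyl member's reaction energy from the 3,5-difluorophenyl member's gives the energy of a formal exchange: the 3,5-difluorophenyl member's reaction forwards, the 4-bromophenyl member's backwards.

The step from electronic energy to free energy changes the reaction energy of the 4-bromophenyl member by +19.0 kcal/mol and that of the 3,5-difluorophenyl member by +18.9 kcal/mol; with its sign, the difference is -1.0 kcal/mol before and -1.1 kcal/mol after the change, 0.1 kcal/mol apart.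

For 190 counted pairs from 199 reactions of the class, one reaction energy shifts by 19.4 kcal/mol and a pair's difference by 0.5 kcal/mol (median sizes); in eight pairs out of ten the difference changes by 1.0 kcal/mol at most; 136 pairs can be ranked in electronic energy, and in free energy the ranking is unchanged in 130, reversed in 1 and lost, as too close, in 5; this pair is one of the pairs counted for the class.

Looking ahead to the next pair of this class, the difference in free energy can be put equal to the one in electronic energy, a rule that is off by 1.0 kcal/mol or less eight times out of ten; the ranking is kept in 130 of 136 ranked pairs; for a single reaction energy the median shift is 19.4 kcal/mol: at least twice a difference's 0.5 kcal/mol; the counts compare one setting with the other and give no verdict on the harmonic treatment.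

In this pair the difference changes by 0.1 kcal/mol, within the rule's 1.0 kcal/mol; the call is too close in electronic energy; in free energy the lower reaction energy belongs to the 3,5-difluorophenyl member.

How often such an estimate holds was counted on some computed cases of the class; for further cases it may hold less often.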